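The bonds to be made and broken are read from the two structures of the reaction as drawn: `O=C(C(F)(F)F)/[CH:1]=[CH:4]/[CH:8]=[CH:7]\[CH:5]=[CH2:9]>>O=C(C(F)(F)F)[C@H:1]1[CH2:9][CH:5]=[CH:7][CH:8]=[CH:4]1`. The step drawn here, read from left to right, is a 6 pi electrocyclic ring closure.

The reactant is an open chain of six carbon atoms, running C1, C4, C8, C7, C5, C9, with a ketone carbonyl carbon attached at C1. Along this chain C1-C4, C7-C8 and C9-C5 are drawn as double bonds, and C8-C4 and C5-C7 as single bonds, so three double bonds alternate with two single bonds. The C7-C8 double bond is drawn cis, with C4 and C5 on the same side of it. The C1-C4 double bond is drawn trans, with the acyl carbon and C8 on opposite sides. C1 carries one hydrogen and the trifluoroacetyl group. C9 is a methylene end with two hydrogens and no substituent. C4, C8, C7 and C5 each carry one hydrogen and nothing else.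

One bond forms: C9-C1, which joins the two ends of the chain. No bond breaks, and five bonds change their order. C5-C7 rises to a double bond, and C8-C4 rises to a double bond. C9-C5 drops to a single bond, and so do C7-C8 and C4-C1. None of these bonds lies inside the trifluoroacetyl group, which stays as drawn.

What is new in the product, `O=C([C@@H:1]1[CH:4]=[CH:8][CH:7]=[CH:5][CH2:9]1)C(F)(F)F`, is a six-membered carbocycle, a cyclohexadiene. C9 is now a ring methylene, and C1 is now a saturated ring carbon bearing one hydrogen and the trifluoroacetyl group, a stereocentre drawn with one configuration.

Both barriers are electronic energies in the gas phase, counted from the reactant at its lowest located minimum, on geometries from B3LYP-D3(BJ)/def2-SVP. At B3LYP-D3(BJ)/def2-SVP this step's barrier is 27.5 kcal/mol, at B3LYP-D3(BJ)/def2-TZVP 28.9 kcal/mol: a move by +1.4 kcal/mol. In its class, 171 steps computed alike, the same change comes to +0.6 kcal/mol in the median and to between +0.1 kcal/mol and +1.0 kcal/mol in eight of ten: this step lies over the upper end of that span. In eight of ten or more of these steps the class's median, added to the barrier at B3LYP-D3(BJ)/def2-SVP, gave the barrier at B3LYP-D3(BJ)/def2-TZVP to within 0.5 kcal/mol: on a next step of the class computed alike allow for that much. Held against this step: the sum, 28.1 kcal/mol, lies 0.8 kcal/mol from the barrier at B3LYP-D3(BJ)/def2-TZVP, 28.9 kcal/mol: outside the allowance.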